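The step: `[CH:3]#[N+:4][CH2-:2].CO/[CH:5]=[CH:8]/C#N>>CO[C@H:5]1[CH2:2][N:4]=[CH:3][C@@H:8]1C#N`.

The step drawn here, read from left to right, is a 1,3-dipolar cycloaddition of a nitrile ylide to an alkene.

Which groups sit at the reacting atoms? On the alkene, a methoxy group stands on C5 and a cyano group on C8, and each of these carbons carries one hydrogen. At the ends of the nitrile ylide stand hydrogens alone: one on C3, two on C2.

What is each molecule? The ylide is a chain of three heavy atoms: C3 is triply bonded to N4, N4 bears a positive formal charge, and C2 is a methylene end with a negative one. The product is one neutral molecule with a five-membered ring that holds one nitrogen.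

Which bonds change as drawn? Two bonds form, C3-C8 and C2-C5, and none breaks outright. C8-C5 drops to a single bond.

What does the ring look like? N4 stands between C2 and C3, with a double bond to C3. C5 and C8 are stereocentres, each with its configuration drawn.

All energies are electronic energies in the gas phase; the two levels differ in how the energy is computed, not in the structures: the geometries are those of B3LYP-D3(BJ)/def2-SVP; by reaction energy is meant the difference between the separate, relaxed molecules of the two sides.

At M06-2X/def2-TZVP this step's reaction energy is -64.2 kcal/mol; at ωB97M-V/def2-TZVP it is -68.0 kcal/mol: the reaction energy shifts by -3.8 kcal/mol.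

For this class (262 counted steps), shifts run from -4.3 kcal/mol to -3.4 kcal/mol in eight cases of ten, with a median of -3.8 kcal/mol; this step, one of those counted, lies inside that span.

For a further step of this class, take 3.8 kcal/mol off its reaction energy at M06-2X/def2-TZVP to estimate the one at ωB97M-V/def2-TZVP, usually to within 0.5 kcal/mol, as far as that span reaches from the median; that margin is on the change of level alone.

Worked on this step, -64.2 kcal/mol less 3.8 kcal/mol makes -68.0 kcal/mol: the value at ωB97M-V/def2-TZVP, to the tenth.

How often such an estimate holds was counted on some computed cases of the class; for further cases it may hold less often.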